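The question is which bonds change in the step `C[CH2:3][CH2:4][C:8](=O)N(N)O>>C[CH:3]=[CH2:4].NN(O)[CH:8]=O`, what stands at the reacting atoms, and how high its barrier is. What changes in this step is this: a carbon-hydrogen bond forms, a carbon-carbon bond breaks, a carbon-hydrogen bond breaks and a carbon-carbon single bond becomes a double bond; the class of this step holds steps that start from one molecule, taken from two public data sets and computed anew, that share one pattern of such changes with it. For the class it counts which bonds change and which of them share an atom, nothing else in the molecule; no member has more than 10 non-hydrogen atoms. C8-H3 has to be made, while C3-H3 and C4-C8 have to be broken. The reactant `C[CH2:3][CH2:4][C:8](=O)N(N)O` is an open chain of four carbons: a methyl group, then C3, then C4, then the carbonyl carbon C8. C3 bears the methyl group, H3 and one further hydrogen, and C4 bears two hydrogens between C3 and C8. C8 carries the carbonyl oxygen and the amide nitrogen, and this nitrogen bears an amino group and a hydroxyl group. H3 starts on C3, two bonds away from C8 along the chain. At the saddle point C3, C4, C8 and H3 form a ring of four atoms. One molecule gives two. The new double bond between C3 and C4 makes propene `[CH2:4]=[CH:3]C`, with the methyl group on C3. The new C8-H3 bond makes `NN(O)[CH:8]=O`, a formamide whose C8 bears the former H3 where it bore C4. Counted from the minimum at the reactant end of the path: electronic energies, gas phase, geometries from B3LYP-D3(BJ)/def2-SVP throughout. This step's barrier reads 90.4 kcal/mol at M06-2X/def2-TZVP and 91.1 kcal/mol at ωB97M-V/def2-TZVP, a move by +0.7 kcal/mol. Among the 309 steps of its class computed alike the median move is +0.2 kcal/mol; between -1.6 kcal/mol and +1.3 kcal/mol lie eight of ten: this step lies inside that span. In the median the class hardly moves, by +0.2 kcal/mol: what matters is the allowance; for a next step computed alike expect the barrier at ωB97M-V/def2-TZVP within 1.8 kcal/mol of its barrier at M06-2X/def2-TZVP plus the class's median: it held in eight of ten or more of these steps. Taken as it is, this step's barrier at M06-2X/def2-TZVP misses the one at ωB97M-V/def2-TZVP by 0.7 kcal/mol; with the median added the sum reads 90.6 kcal/mol and misses by 0.5 kcal/mol: within the allowance. This step belongs to the 309 steps counted.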